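A: Take this reaction: `FC(F)(F)Oc1ccccc1[C:1]1=[CH:7][C:6](=[O:9])[C:8](=[O:10])[O:4]1>>FC(F)(F)Oc1ccccc1[C:1]([CH:7]=[C:6]=[O:9])=[O:4].[C-:8]#[O+:10]`.

B: Which bonds have to be made, and which broken?

A: Two bonds break, O4-C8 and C8-C6, and no bond forms.

B: What do those two cuts do to the ring?

A: The ring of the reactant is five-membered and runs C1, C7, C6, C8, O4 and back to C1. C8 is bonded to O4 and to C6 and carries O10 as a carbonyl oxygen. Both of its ring bonds go, so C8 leaves with O10 as carbon monoxide, and an open chain stays behind.

B: What does that chain do at O4?

A: With C8 gone, O4 is left with C1 as its one neighbour, so O4-C1 rises to a double bond. C1 was double bonded to C7 in the ring, and C7-C1 drops to a single bond. C1 ends as a ketone carbon that still bears the aryl ring.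

B: And at the other end of the chain?

A: C6-C7 rises to a double bond. C6 ends with two neighbours, C7 and O9, and is the central carbon of a ketene group.

B: What happens to the departing pair?

A: C8-O10 rises to a triple bond, drawn with a formal minus on C8 and a formal plus on O10.

B: Does the aryl ring take part?

A: None of the bonds that change lies in that ring or in its trifluoromethoxy group, which stands ortho to the carbon bearing C1. One molecule goes in, and two come out: `O=C=CC(=O)c1ccccc1OC(F)(F)F` and `[C-]#[O+]`.

B: How high is the saddle point between them?

A: No structure was relaxed in a solvent: each number there rests on single points at the gas-phase geometries and is set against the gas phase; energies are electronic, at B3LYP-D3(BJ)/def2-SVP, the barrier counted from the minimum at the reactant end of the path; 0.5 kcal/mol or less counts as about the same.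

A: The calculation finds a barrier of 28.8 kcal/mol in the gas phase for this step.

B: That saddle point joins the one reactant to the two products.

A: The conductor-like model raises the barrier by 3.4 kcal/mol in acetonitrile and raises it by 1.8 kcal/mol in toluene.

B: SMD raises the barrier by 4.6 kcal/mol in acetonitrile and raises it by 2.9 kcal/mol in toluene.

A: For acetonitrile SMD leaves the barrier 1.2 kcal/mol above the conductor-like model's, the larger of the two gaps between the models.

B: Charges are IAO charges.

A: The labelled atoms are the ring atoms C1, C7, C6, C8 and O4 of the reactant as drawn and the carbonyl oxygens O9 and O10, and the bonds that change at them are O4-C8, C8-C6, O4-C1, C8-O10, C6-C7, C7-C1 and O9-C6.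

B: Signs aside, the labelled atoms bear about as much charge at the transition state as at the reactant end of the path.

A: Of every 100 steps computed alike whose labelled atoms bear about as much charge, signs aside, at the transition state, acetonitrile in the conductor-like model lowers the barrier in 46, leaves it about the same in 36 and raises it in 18: this step is one of the 18 with the higher barrier; in SMD acetonitrile raises this step's barrier.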